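`CO[C:4]1=[CH:8][C@H:5](OC(F)(F)F)[C:9]1=O`

Question: starting from the structures alone, how does the reaction below run, how high is its barrier, and where on the path does the transition state lie?

Answer. Groups come first: a methoxy group sits on C4, a trifluoromethoxy group sits on C5, and C9 carries the carbonyl oxygen. C8 and C5 each hold one hydrogen, and C5 is a stereocentre. The reactant is a four-membered ring. In it C4 is joined to C8 and C9, and C5 is joined to C8 and C9. The reaction as drawn is `CO[C:4]1=[CH:8][C@H:5](OC(F)(F)F)[C:9]1=O>>CO[C:4](/[CH:8]=[CH:5]/OC(F)(F)F)=[C:9]=O`.

The step drawn here, read from left to right, is an electrocyclic ring opening of a cyclobutenone to a vinylketene.

Reading the two sides against each other, C9-C5 breaks. C9-C4 rises to a double bond, C8-C5 rises to a double bond, and C4-C8 drops to a single bond. The methoxy group stays on C4 and the trifluoromethoxy group stays on C5, and no bond to either group stands among those that change. In the open chain C8 still lies between C4 and C5, and C9 ends up bonded only to C4 and to its oxygen. The new double bond C8-C5 is drawn trans.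

From these structures the forecaster reasoned that the whole change would run as one concerted motion. No intermediate could intervene, and the path should pass in a single stage through its one transition state. The forecaster expected the oxygen lone pairs of the trifluoromethoxy group to feed into the antibonding orbital of C9-C5 as that bond stretched. It reasoned that the inductive withdrawal of the same group would temper this help. The methoxy group on C4 should conjugate with the developing ketene and help it along. The forecaster argued that the opening of the small ring would drive the step. It guessed a figure for the barrier from these points. The forecaster judged that the step would release energy overall and that this would pull the transition state toward the reactant side. It reasoned that the breaking bond would still have to stretch substantially before the new double bonds developed. The forecaster concluded that the transition state would be central.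

Now to the path itself, where what follows is electronic energy at B3LYP-D3(BJ)/def2-SVP in the gas phase wherever nothing else is named, with each barrier counted from the minimum at the reactant end of the path. The charges are IAO charges and the bond orders are of Wiberg's kind, in the IAO basis.

The thread through the path is C9-C5, the bond that is lost. On the climb the atoms to watch are the two ends of that bond: 24% into the stretch of the path in which the bonds change, the electronic energy at B3LYP-D3(BJ)/def2-SVP in the gas phase stands at 14.1 kcal/mol above the minimum at the reactant end of the path; C9-C5 is 1.76 Å long (bond order 0.77).

How far along does this bond change? C9-C5 reaches half of its change at 53% of the stretch of the path in which the bonds change.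

And where does the energy peak? The transition state lies at 61% of that stretch. For the height of that peak the calculation gives a barrier of 27.1 kcal/mol in electronic energy above the minimum at the reactant end of the path at B3LYP-D3(BJ)/def2-SVP in the gas phase. Beside it stands a barrier of 31.1 kcal/mol in electronic energy above the minimum at the reactant end of the path at ωB97M-V/def2-TZVP//B3LYP-D3(BJ)/def2-SVP in the gas phase.

On the height of the climb, the blind forecast of 27.0 kcal/mol for the barrier in electronic energy above the minimum at the reactant end of the path at B3LYP-D3(BJ)/def2-SVP in the gas phase was 0.1 kcal/mol too low, which counts as a hit. The blind forecast that the transition state would be central does not hold: judged by how far the bond changes have come, the transition state is late. As for the form of the path, the forecast that the path would run in one stage holds: the path has a single stage.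

Beyond the saddle point the same two carbons deserve a second look: 75% into the stretch of the path in which the bonds change, the electronic energy at B3LYP-D3(BJ)/def2-SVP in the gas phase stands at 24.5 kcal/mol above the minimum at the reactant end of the path; C9-C5 is 2.40 Å long (bond order 0.17).

The point at 75% of that stretch is not the path's end: its energy stands 11.3 kcal/mol above the minimum at the product end of the path. The step has a reaction energy in electronic energy between the minima at the two ends of the path at B3LYP-D3(BJ)/def2-SVP in the gas phase that comes to 13.2 kcal/mol. The blind forecast that the step would release energy does not hold at this level: the step is uphill.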